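The reaction `C[C:2]1=N[CH:9]=[N:1][C:5]1=O>>C[C:2]1=N[CH:9]1[N:1]=[C:5]=O` starts from a five-membered ring in which a methyl group sits on C2, a carbonyl oxygen on C5 and a single hydrogen on C9. In this step a carbon-carbon bond forms, a carbon-carbon bond breaks, a carbon-nitrogen single bond becomes a double bond and a carbon-nitrogen double bond becomes a single bond; the steps of its class, steps that start from one molecule, taken from two public data sets and computed anew, all share this pattern of bonds between the same elements. For the class it counts which bonds change and which of them share an atom, nothing else in the molecule; no member has more than 10 non-hydrogen atoms.

Going round the reactant ring, the atoms are C2, a nitrogen that carries no label, C9, N1 and C5. C2 is double-bonded to the unlabelled nitrogen and C9 is double-bonded to N1, while the carbonyl carbon C5 stands between N1 and C2. The two carbons that become joined, C2 and C9, are separated in this ring by the unlabelled nitrogen, and both are bonded to it. Of the four reacting atoms, C2 and C5 are the carbons of the bond that is lost, and C5 and C9 are the two carbon neighbours of N1. C5-C2 breaks, which opens the five-membered ring at the carbonyl carbon, and C2-C9 forms. C5-N1 rises to a double bond and C9-N1 drops to a single bond. At the saddle point, C2, C9, N1 and C5 make up a ring of four atoms. New in the product, an isomer of the reactant, is a three-membered ring of C2, C9 and the unlabelled nitrogen, with the methyl group on C2. C9 now bears a hydrogen and an isocyanate group, attached through N1, whose C5 is doubly bonded to both N1 and oxygen.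

In this class one molecule passes through the saddle point; level, geometries and harmonic frequencies: B3LYP-D3(BJ)/def2-SVP; an ideal gas, 298.15 K, 1 atm; barriers count from the minimum at the reactant end of the path. To the electronic barrier are added the changes in zero-point energy and thermal enthalpy and the entropy term, which is minus the temperature times the change in entropy. For this step the calculation gives 68.2 kcal/mol in electronic energy and 64.7 kcal/mol in free energy: its correction is -3.5 kcal/mol. The entropy term alone comes to -1.2 kcal/mol: a single molecule keeps its translation and nearly all its rotation on the way to the saddle point. The class is counted over 139 steps: their median correction is -2.2 kcal/mol, and four in five of them fall between -4.0 kcal/mol and -0.6 kcal/mol; the step told here lies inside that range. An estimate for a further step of the class: its electronic barrier with 2.2 kcal/mol taken off, give or take 1.8 kcal/mol; at least four counted steps in five bear that out. Here: 66.0 kcal/mol with the median correction, 64.7 kcal/mol by the calculation: 1.3 kcal/mol apart, inside the margin.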